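`COC(=O)[C:8](C#N)=[N+:3]=[N-:2].CN(C)C(=O)[C:5]#[N:9]`

The ring to keep in mind is the one at the saddle point, five reacting atoms in all, C8, N3, N2, N9 and C5, and the reaction as drawn is `COC(=O)[C:8](C#N)=[N+:3]=[N-:2].CN(C)C(=O)[C:5]#[N:9]>>COC(=O)[C@:8]1(C#N)[N:3]=[N:2][N:9]=[C:5]1C(=O)N(C)C`. As drawn, from left to right, this step is a 1,3-dipolar cycloaddition of a diazo compound to a nitrile.

Take the diazo compound. C8 is its diazo carbon: it carries a methyl ester group and a cyano group, and a double bond ties it to N3. N3 bears the formal plus charge and is doubly bonded to the terminal N2, which bears the formal minus charge. Now the second molecule. C5 is its nitrile carbon: it carries the dimethylamide group through that group's carbonyl carbon, and a triple bond joins it to the terminal N9.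

Reading across the arrow, the ends pair up this way: C8 with C5, and N2 with N9. Two bonds form in the same step, C8-C5 and N2-N9. C8-N3 drops to a single bond, and C5-N9 drops to a double bond. N3-N2 is drawn as a double bond on both sides of the arrow. The cyano group on C8 keeps its triple bond as drawn, and the nitrile that reacts is the one on the dimethylamide group.

The product has a new five-membered ring, closed by the C8-C5 and N2-N9 bonds, and it carries no formal charges. C8 is now a drawn stereocentre bearing the ester group, the cyano group, N3 and C5, while C5 bears the dimethylamide group and a double bond to N9.

In this class two molecules meet at the saddle point; level, geometries and harmonic frequencies: B3LYP-D3(BJ)/def2-SVP, gas phase; both barriers count from the separated molecules. Zero-point energy is what a molecule's vibrations keep at absolute zero; a barrier takes in its change from starting point to saddle point. In electronic energy 20.1 kcal/mol, with zero-point energy 20.8 kcal/mol: this reaction's correction comes to +0.7 kcal/mol. 47 reactions counted for the class: a median correction of +1.4 kcal/mol, four in five between +0.9 kcal/mol and +1.8 kcal/mol. What to try on a further reaction of the class: add 1.4 kcal/mol, allow a margin of 0.5 kcal/mol; at least four cases in five stayed inside that. For this reaction the sum is 21.5 kcal/mol, the computed barrier 20.8 kcal/mol: a gap of 0.7 kcal/mol, outside the margin.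

How often such an estimate holds was counted on some computed cases of the class; for further cases it may hold less often.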